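`C[CH2:9]C.C[C:3](N)(N)[CH:8]=O`

Two amino groups and a methyl group sit on C3 of the aldehyde `C[C:3](N)(N)[CH:8]=O`, and the formyl carbon C8 stands next to them as the fourth substituent of C3; two methyl groups sit on C9, the central carbon of propane, `C[CH2:9]C`, which also carries H9 and one further hydrogen. The step as drawn is `C[CH2:9]C.C[C:3](N)(N)[CH:8]=O>>C[CH:3](N)N.C[CH:9](C)[CH:8]=O`. A carbon-carbon bond forms, a carbon-hydrogen bond forms, a carbon-carbon bond breaks and a carbon-hydrogen bond breaks: this pattern the step shares with the other members of its class, steps that start from two molecules, all from a public data set, all recomputed at one level. Of a structure only the changing bonds, and which of them have an atom in common, decide on membership; 10 non-hydrogen atoms is the largest member's size. C3 bears no hydrogen in the aldehyde, and C8 bears one hydrogen and a doubly bonded oxygen. In this step C3-C8 breaks and C9-H9 breaks. At the saddle point the reacting atoms C3, C8, C9 and H9 form a ring of four atoms. The products carry the new bonds: C3-H9 forms, which gives the diamine `C[CH:3](N)N` a hydrogen on C3 beside its two amino groups and its methyl group, and C8-C9 forms, which gives the aldehyde `C[CH:9](C)[CH:8]=O` a formyl group on C9 beside two methyl groups and one hydrogen. The two barriers are taken from the separated molecules; one level serves throughout, B3LYP-D3(BJ)/def2-SVP in the gas phase, for geometries and harmonic frequencies too; in this class two molecules meet at the saddle point. Vibrations keep half a quantum each even at absolute zero: the zero-point energy; its change on the way to the saddle point goes into the barrier. The electronic barrier of this step, 71.2 kcal/mol, becomes 70.2 kcal/mol with zero-point energy: the correction amounts to -1.0 kcal/mol. In the 85 steps counted for this class the median correction is -1.5 kcal/mol, four in five from -2.5 kcal/mol to -0.6 kcal/mol; this step's correction lies inside that range. The rule to carry over: electronic barrier less 1.5 kcal/mol gives the barrier with zero-point energy, within 1.0 kcal/mol for at least four in five counted steps. What the median correction gives here, 69.7 kcal/mol, misses the computed 70.2 kcal/mol by 0.5 kcal/mol: inside the margin.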